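The hydrogen member: `[CH:8]#[N+:2][CH2-:1].CC[C:9](C=O)=[CH2:4]>>CC[C@@:9]1(C=O)[CH2:1][N:2]=[CH:8][CH2:4]1`. The methyl member: `C[C:8]#[N+:2][CH2-:1].CC[C:9](C=O)=[CH2:4]>>CC[C@@:9]1(C=O)[CH2:1][N:2]=[C:8](C)[CH2:4]1`. Taken from left to right as drawn, each of the two reactions is a 1,3-dipolar cycloaddition of a nitrile ylide to an alkene.

One group separates the two reactions: C8 bears a hydrogen atom in the hydrogen member and a methyl group in the methyl member. On the left-hand side of each stand two molecules. One is the nitrile ylide: C8 is triple-bonded to N2, which carries a plus charge, and N2 is singly bonded to C1, a methylene end with a minus charge. The other is the alkene, with a double bond from the methylene end C4 to C9, and C9 carries an ethyl group and an aldehyde group. The right-hand side of each is a single molecule with a five-membered ring and no formal charges. The ring atoms are C9, C1, N2, C8 and C4, in that order. The same changes separate the two sides in both members. C8-C4 is a new bond, and C1-C9 is a new bond. C4-C9 drops to a single bond. The carbon-nitrogen triple bond of the ylide is a double bond in the ring. The changed group sits directly on C8, an atom whose bonds change, on both sides.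

Both reaction energies are defined alike: the difference between the separate, relaxed molecules of the two sides, with the left-hand side subtracted; the reaction energies compared come from the single level B3LYP-D3(BJ)/def2-SVP, for the gas phase; reaction energies are ranked with their signs, the more negative being the lower, and not ranked at 1.0 kcal/mol or less apart; the four numbers rest on the structures optimised at B3LYP-D3(BJ)/def2-SVP, on which the harmonic frequencies are computed at the same level; the conditions behind a free energy are an ideal gas at 1 atm for each molecule, and 298.15 K; two molecules end as one in both reactions: translation and rotation are given up for vibration, a loss of entropy that the free energy counts and the electronic energy does not. For the reaction energy in electronic energy the calculation returns -65.8 kcal/mol for the hydrogen member and -67.6 kcal/mol for the methyl member: the methyl member is lower in reaction energy by 1.8 kcal/mol. The hydrogen member has a reaction energy of -47.2 kcal/mol in free energy, the methyl member one of -48.8 kcal/mol; the difference comes to 1.6 kcal/mol, and the lower value belongs to the methyl member. Run the methyl member's reaction forwards and the hydrogen member's backwards, on paper: the energy of that exchange is the methyl member's reaction energy less the hydrogen member's. The step from electronic energy to free energy changes the reaction energy of the hydrogen member by +18.6 kcal/mol and that of the methyl member by +18.8 kcal/mol; that takes the difference from -1.8 kcal/mol to -1.6 kcal/mol: a change of 0.2 kcal/mol. In this class, where 328 pairs of 315 reactions are counted, the median sizes are 19.5 kcal/mol for the shift of a reaction energy and 0.5 kcal/mol for the change of a difference; in eight pairs out of ten the change stays at 0.9 kcal/mol or less; of 225 pairs with a lower member in electronic energy, that member is still the lower in free energy in 198, the other one in none, and the call is too close in 27; the pairs counted for the class include this pair. In the case of one more pair from this class, the difference in electronic energy is kept as the estimate in free energy, with 0.9 kcal/mol either way covering eight cases out of ten; in 198 of the 225 ranked pairs the lower member stays the same; for a single reaction energy the median shift is 19.5 kcal/mol: at least twice a difference's 0.5 kcal/mol; the counts compare one setting with the other and give no verdict on the harmonic treatment. This pair: a change of 0.2 kcal/mol in the difference, within the 0.9 kcal/mol that covers eight pairs in ten; the ranking is the same both times: the methyl member lies lower in electronic energy and in free energy.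

How often such an estimate holds was counted on some computed cases of the class; for further cases it may hold less often.

The electronic reaction energies are better taken from ωB97M-V/def2-TZVP, which on the same geometries gives -72.9 kcal/mol for the hydrogen member and -75.4 kcal/mol for the methyl member.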